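The bonds to be broken and made can be read from the drawing: `O=[N+]([O-])c1cccc([C:6]2=[CH:11][C@@H:2]3[CH:4]=[CH:5][C@H:8]2[CH2:10][CH2:1]3)c1>>O=[N+]([O-])c1cccc(-[c:6]2[cH:11][cH:2][cH:4][cH:5][cH:8]2)c1.[CH2:10]=[CH2:1]`. The step drawn here, read from left to right, is a retro-Diels-Alder loss of an alkene from a bicyclooctadiene to an arene.

C2-C1 and C8-C10 are the two bonds that break, and each is a single bond from a bridgehead carbon to a methylene carbon. In the reactant `O=[N+]([O-])c1cccc([C:6]2=[CH:11][C@@H:2]3[CH:4]=[CH:5][C@H:8]2[CH2:10][CH2:1]3)c1`, C2 and C8 are the bridgeheads; each bears one hydrogen, and three bridges of two carbons link them. C1 and C10 form the saturated bridge, with C1 attached to C2 and C10 attached to C8. C4 and C5 form an unsubstituted alkene bridge, with one hydrogen on each carbon, C4 attached to C2 and C5 attached to C8. C11 and C6 form the third bridge, also an alkene: C11 bears one hydrogen and is attached to C2, while C6 is attached to C8 and bears a benzene ring with a nitro group meta to that link.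

No bond forms between atoms that are unbonded in the reactant. C10-C1 rises to a double bond, and these two methylene carbons depart as ethene, `C=C`. The other product, `O=[N+]([O-])c1cccc(-[c:6]2[cH:11][cH:2][cH:4][cH:5][cH:8]2)c1`, has a new benzene ring made of C2, C11, C6, C8, C5 and C4, in which C2-C11, C2-C4, C6-C8 and C8-C5 gain double-bond character. In that ring C2 and C8 are ordinary ring carbons with one hydrogen each, and C6 bears the nitrophenyl group.

Gas phase, electronic energies, barriers from the reactant at its lowest located minimum; the geometries come from B3LYP-D3(BJ)/def2-SVP. At M06-2X/def2-TZVP this step's barrier is 32.9 kcal/mol, at ωB97M-V/def2-TZVP 35.7 kcal/mol: a move by +2.8 kcal/mol. The 124 steps of its class computed alike show +3.2 kcal/mol in the median for that change, eight of ten between +2.9 kcal/mol and +3.5 kcal/mol: this step lies under the lower end of that span. For a next step of this class computed alike, add the class's median to its barrier at M06-2X/def2-TZVP and allow 0.3 kcal/mol either way for the barrier at ωB97M-V/def2-TZVP: in the class itself that held for eight of ten or more of the steps. Taken as it is, this step's barrier at M06-2X/def2-TZVP misses the one at ωB97M-V/def2-TZVP by 2.8 kcal/mol; with the median added the sum reads 36.1 kcal/mol and misses by 0.4 kcal/mol: outside the allowance. This step is one of the 124 steps counted.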